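Student: How close do the two reacting carbons come when this ring closes, and what does the closure cost?

Tutor: Start with the drawing, `[CH:9](CN(c1[c:1]cc(cc1OC)CN1CCCC1)C(Nc1ncc(nc1)C#N)=O)=[CH2:7]>>C1CN(Cc2cc(c3[c:1](c2)[C@@H:9](CN3C(=O)Nc2ncc(C#N)nc2)[CH2:7])OC)CC1`. As drawn, the step is a five-membered ring closure by an aryl radical onto an allyl group.

On the left, C1 is the radical carbon of a benzene ring. The ring carbon next to C1 carries the nitrogen of a urea, and the carbon beyond that one carries a methoxy group. The same nitrogen holds the allyl group, whose double bond joins the inner carbon C9 to the terminal carbon C7. The other nitrogen of the urea carries a pyrazine ring with a cyano group, and the benzene ring also bears a pyrrolidine on a methylene link.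

Now read the changes. C9-C1 forms, and C7-C9 turns into a single bond. The new ring has five members. On the right, C7 is a methylene radical attached to that ring.

What do these two bonds look like at the saddle point? The reactant has a C7-C9 distance of 1.32 Å at the start of the path. The calculation places C7-C9 measuring 1.35 Å at the saddle, alongside C9-C1 measuring 2.28 Å at the saddle. In the closed ring, the optimised structure shows C9-C1 at 1.52 Å at the product end, together with C7-C9 measuring 1.48 Å at the product end of the path.

How high is the climb, then, and where does the step finish? For the energies, the measure is gas-phase free energy (low modes after Grimme, at 298 K and 1 atm), from the minimum on the reactant side. The source of energies and structures is OrbMol v2, a neural network potential. The ring closure has a barrier that comes to 5.1 kcal/mol. For the whole step there is a reaction energy that comes to -31.7 kcal/mol between the minima at either end. The barrier rests on a single initial conformer. The potential aims to copy ωB97M-V with def2-TZVPD.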